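`C[C@:1]1([CH:6]=O)C[CH-:2][NH+:4]=[N:5]1`

Let us start with the bonds. C2-C6 forms and C1-C6 breaks, and that is the whole traffic of atoms: the formyl carbon C6 leaves one ring carbon and ends on another. Here is the reactant with its labels, `C[C@:1]1([CH:6]=O)C[CH-:2][NH+:4]=[N:5]1`, and here is the product, `C[C:1]1=[N:5][NH:4][CH:2]([CH:6]=O)C1`.

We read the drawing slowly. The reactant is a five-membered ring. C1 carries a methyl group and the formyl group, and it is joined to N5. N5 is double-bonded to N4, which bears a hydrogen and the formal positive charge. N4 is joined to C2, the carbon with the formal negative charge, and a methylene group links C2 back to C1. In the product the formal charges are gone, C2 holds the formyl group, N4-N5 drops to a single bond, and C1-N5 rises to a double bond. C1 and C2 are not neighbours in the ring, so the formyl carbon crosses over the methylene that lies between them. At the transition state the reacting atoms form a ring of four atoms.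

What do we want to know? How high is the top of the path? Where on the path does the transition state lie? And where on the path does each of the two bonds to C6 reach the midpoint of its change?

We fix our conventions now, once: the charges are IAO charges and the bond orders are of Wiberg's kind, in the IAO basis; the level is B3LYP-D3(BJ)/def2-SVP in the gas phase and the energies are given in electronic energy, unless something else is named; a barrier is counted from the minimum at the reactant end of the path.

We walk from the reactant end. The thing to look at is C6 and its two distances, the one to the carbon it still holds and the one to the carbon it is heading for. In the calculation, at 2% of the stretch of the path in which the bonds change the electronic energy at B3LYP-D3(BJ)/def2-SVP in the gas phase is 8.9 kcal/mol above the minimum at the reactant end of the path, with C2-C6 at 2.57 Å (bond order 0.07), C1-C6 at 1.59 Å (0.87).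

Next we ask for the top itself. The climb comes out as a barrier of 21.6 kcal/mol in electronic energy above the minimum at the reactant end of the path at B3LYP-D3(BJ)/def2-SVP in the gas phase. On the same geometries the second functional returns a barrier of 20.9 kcal/mol in electronic energy above the minimum at the reactant end of the path at ωB97M-V/def2-TZVP//B3LYP-D3(BJ)/def2-SVP in the gas phase. As for its place, the transition state lies at 45% of the stretch of the path in which the bonds change, and judged by how far the bond changes have come, the transition state is central.

Now the two bonds to C6, each taken for itself. According to the computed bond orders, C2-C6 reaches half of its change at 49% of the stretch of the path in which the bonds change. For the other one, C1-C6 reaches half of its change at 49% of that stretch. As to the form of the whole profile, the path runs in one stage.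

What remains is the far side of the top. We keep our eyes on the same two distances around C6 and on the energy that goes with them, now on the way to the product. There, at 75% of the stretch of the path in which the bonds change the electronic energy at B3LYP-D3(BJ)/def2-SVP in the gas phase is 6.5 kcal/mol above the minimum at the reactant end of the path, with C2-C6 at 1.78 Å (bond order 0.77), C1-C6 at 2.22 Å (0.16).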